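What changes between the two sides of this step, atom by atom?

Read the groups off the drawing: in `Brc1ccc([C:5](=[CH2:9])[N-:7][N+:2]#[C:3]c2ccccc2)cc1>>Brc1ccc([C:5]2=[N:7][N:2]=[C:3](c3ccccc3)[CH2:9]2)cc1`, a phenyl ring sits on C3, a bromophenyl ring with its bromine opposite the point of attachment sits on C5, and C9 is a methylene end. As drawn, from left to right, this step is a 1,5-electrocyclisation of an N-vinyl nitrile imine.

On the left stands one open chain, running from C9 through C5, N7 and N2 to C3. C9 is doubly bonded to C5, and N2 is triply bonded to C3. N7 carries a formal negative charge and N2 a formal positive charge. On the right stands one neutral molecule, a five-membered ring with two adjacent nitrogen atoms and no formal charge on any atom. C3 and C9, the two ends of the chain, are now bonded to each other: C3-C9 forms, and it is the one new bond on the product side. Of the bonds drawn on the left, none is gone outright. C5-C9 drops to a single bond, and N7-C5 rises to a double bond. C3-N2, triple on the left, is a double bond on the right. C9, the methylene carbon, stands in the ring between the two carbons that bear the aryl groups, C3 and C5.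

A reaction energy here is the product side's energy less the reactant side's, taken between the reactant and the product, each at its lowest located minimum; the class is one in which one molecule becomes another; the geometries, the harmonic frequencies and the energies all come from one level, B3LYP-D3(BJ)/def2-SVP in the gas phase. This step has an electronic reaction energy of -42.1 kcal/mol; with zero-point energy it stands at -40.4 kcal/mol: a correction of +1.7 kcal/mol. Zero-point energy is what vibrations hold even at absolute zero; the number of molecules stays the same, so no free motion is traded for vibration: the correction comes from vibrations that have grown stiffer or softer. Over 14,077 computed steps of every class in which one molecule becomes another (up to 26 non-hydrogen atoms), the median correction is 0.0 kcal/mol, four in five from -0.9 kcal/mol to +1.8 kcal/mol; without a class to go by, the estimate is the electronic reaction energy itself, give or take 1.8 kcal/mol. In this one class 133 steps are counted: median correction +1.5 kcal/mol, four fifths of them between +1.2 kcal/mol and +1.7 kcal/mol; the step told here stands at the upper end of that range. With the class known, add 1.5 kcal/mol to a further step's electronic reaction energy to get the one with zero-point energy, with a margin of 0.3 kcal/mol (how far that range reaches from its median); the two margins come from how far the corrections scatter; the error of the level itself is in neither. Here the rule by the count of molecules leaves -42.1 kcal/mol as it stands, and the calculation gives -40.4 kcal/mol: a gap of 1.7 kcal/mol, inside that rule's margin of 1.8 kcal/mol. With the class known, -42.1 kcal/mol plus 1.5 kcal/mol comes to -40.6 kcal/mol, which leaves 0.2 kcal/mol to the computed -40.4 kcal/mol, inside the class's margin of 0.3 kcal/mol; of the two the class's rule lands nearer. With the geometries unchanged, a better level, ωB97M-V/def2-TZVP, gives this step an electronic reaction energy of -52.3 kcal/mol.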